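`O=C1CC[N+:4](=[CH2:7])[N-:3]1.COB(OC)[CH:2]=[CH2:8]`

The single change between the two reactions sits on C2 of the alkene: one member carries a dimethoxyboryl group there, the other a dimethoxymethyl group. The dipole `C=[N+]1CCC(=O)[N-]1` is common to both. With the alkene `C=CB(OC)OC` the step is drawn as `O=C1CC[N+:4](=[CH2:7])[N-:3]1.COB(OC)[CH:2]=[CH2:8]>>COB(OC)[C@H:2]1[N:3]2C(=O)CC[N:4]2[CH2:7][CH2:8]1`, and with the alkene `C=CC(OC)OC` it is drawn as `O=C1CC[N+:4](=[CH2:7])[N-:3]1.COC(OC)[CH:2]=[CH2:8]>>COC(OC)[C@@H:2]1[N:3]2C(=O)CC[N:4]2[CH2:7][CH2:8]1`. Two bonds form in each, C7-C8 and N3-C2. C7-N4 drops to a single bond, and C8-C2 drops to a single bond. The drawn product has two five-membered rings that share the nitrogen-nitrogen bond.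

The varied group therefore stands directly on a reacting atom: C2 is one end of the new bond N3-C2, and C8, its neighbour, is one end of the new bond C7-C8. What does this one exchange do to the barrier? How far has each new bond come at the transition state of each member? What charge sits on C2, and what charge on C8?

Unless something else is named, barriers are counted from the separated molecules and given in electronic energy, in the gas phase, at ωB97M-V/def2-TZVP//B3LYP-D3(BJ)/def2-SVP. Each member's transition state is the exo one; the endo paths are not compared here. For the barrier, from the dimethoxymethyl member to the dimethoxyboryl member the barrier in electronic energy above the separated molecules at ωB97M-V/def2-TZVP//B3LYP-D3(BJ)/def2-SVP in the gas phase goes down by 5.2 kcal/mol, from 7.7 kcal/mol to 2.5 kcal/mol.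

Now the two transition states. The charges are IAO charges and the bond orders are of Wiberg's kind, in the IAO basis, at B3LYP-D3(BJ)/def2-SVP. In the calculation, the transition state is early in both members. The bond at the substituted carbon, N3-C2, is the one to ask about, and then its partner C7-C8. Within one optimised structure the two can be set against each other: at the transition state of the dimethoxyboryl member, N3-C2 is less advanced than C7-C8. Across the pair, the two members are about the same in the share of its change in bond order that C7-C8 has made, the share of its change in bond order that N3-C2 has made, the charge on C7 and the charge on N3, all at the transition state.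

The next question concerns the two alkene carbons. On C2, the carbon that bears the varied group, the charge on C2 at the transition state of the dimethoxymethyl member, -0.11 e, is more positive than that at the transition state of the dimethoxyboryl member, -0.24 e. On its neighbour C8, the charge on C8 at the transition state of the dimethoxymethyl member, -0.31 e, is more negative than that at the transition state of the dimethoxyboryl member, -0.28 e.

Where does the step end? For the two products, the reaction energy in electronic energy between the separate, relaxed molecules of the two sides at ωB97M-V/def2-TZVP//B3LYP-D3(BJ)/def2-SVP in the gas phase for the dimethoxyboryl member, -45.8 kcal/mol, is higher than that for the dimethoxymethyl member, -50.1 kcal/mol. For the level that supplied the geometries, the barrier in electronic energy above the separated molecules at B3LYP-D3(BJ)/def2-SVP in the gas phase for the dimethoxymethyl member, 1.6 kcal/mol, is higher than that for the dimethoxyboryl member, -4.0 kcal/mol.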